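Here is the problem as it is set. We have the reaction `[H]/[N:3]=[NH+:6]/[C-:2](C)C.C[C:7](C)=[CH2:5]>>C[C:7]1(C)[NH:3][NH:6][C:2](C)(C)[CH2:5]1`, in which `[H]/N=[NH+]/[C-](C)C` and `C=C(C)C` give the single product `CC1(C)CC(C)(C)NN1`. How high is the barrier, and what is the reaction energy?

The RGD1 data set reports no path followed from this saddle point at a DFT level; it assigned the saddle point to this reaction with a trained classifier. The saddle point and the energies are the set's: electronic energies at B3LYP-D3/TZVP in the gas phase, each side as the set optimised it, each molecule on its own. Ours, at B3LYP-D3(BJ)/def2-SVP on the set's geometries, are the bond orders (Wiberg, IAO basis) and the IAO charges.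

We begin with the drawn structures. In one reactant C2 carries a formal negative charge and two methyl groups, N6 carries the positive charge, and N3 is the terminal nitrogen. In the alkene, C5 is the methylene end and C7 bears two methyl groups. In the product the ring has five members. Two new bonds are needed: C2-C5 forms and C7-N3 forms. The bond C7-C5 drops to a single bond, and N3-N6 drops to a single bond as well. At the saddle point the reacting atoms form a ring of five atoms.

How long are the two forming bonds there? The forecaster mistook C2 for the nucleophilic end of the three-atom unit, which in this azomethine imine is the terminal nitrogen N3, and reasoned that C5 is the electrophilic end of the alkene. It reasoned that the methyl groups on C7 would stabilise positive character there. The carbon-carbon contact was therefore expected to be the tighter one. On the same mistaken view of the three-atom unit, the forecaster judged N3 to be a weak nucleophile meeting a doubly methylated carbon, so it expected that contact to be the longer one.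

The optimised saddle point shows lengths of 2.27 Å for C2-C5 and 2.26 Å for C7-N3 at the transition state. On the carbon-carbon contact, the forecast of 2.20 Å for C2-C5 came out 0.07 Å too short, which counts as a hit. For the carbon-nitrogen one, the forecast of 2.50 Å for C7-N3 came out 0.24 Å too long. We can also ask about the bond orders: the bond order of C2-C5 at the transition state, 0.34, and that of C7-N3, 0.33, are about the same.

How high is the barrier? The forecaster thought this kind of addition should be accessible. It reasoned that the methyl groups on both reacting ends would push the barrier up somewhat.

The calculation gives a barrier above the separate reactants that comes to 9.8 kcal/mol. The blind forecast of 16.0 kcal/mol for the barrier came out 6.2 kcal/mol too high. Next comes a reaction energy of -36.8 kcal/mol. The way back has a reverse barrier of 46.6 kcal/mol above the product.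

Answer: a barrier of 9.8 kcal/mol above the separate reactants at B3LYP-D3/TZVP; a reaction energy of -36.8 kcal/mol at B3LYP-D3/TZVP.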